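Question: how far along its path does the saddle point of this step lie, and how does that position stand beside the reaction energy, within the class of the step and from class to class?

Answer: the structures as drawn, `CC(C)(C)/[C:8]([C:4](=[OH+])[CH:2]=[CH2:3])=[CH:9]\Cl>>CC(C)(C)[C:8]1=[C:4](O)[CH+:2][CH2:3][C@H:9]1Cl`, show which groups sit on or next to the reacting atoms. A tert-butyl group sits on C8. A chlorine atom and one hydrogen sit on C9. C3 is a methylene end with two hydrogens, and C2 next to it bears one hydrogen. C4 stands between C2 and C8 and carries the oxygen, which bears a hydrogen and the formal positive charge of the reactant.

As drawn, from left to right, this step is a Nazarov cyclisation.

The reactant is an open-chain cation. Its five-carbon chain runs C3, C2, C4, C8, C9, and the two carbon-carbon double bonds, C3-C2 and C8-C9, lie on either side of C4, which is double-bonded to the oxygen. C3 and C9 are the two ends of this chain, so the chlorine stands on one end and the methylene group forms the other, while the tert-butyl group stands on an inner atom of the chain, next to the chlorine-bearing end.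

In the step, C3-C9 forms, the one new bond as drawn, and no bond is drawn as breaking. C3-C2 drops to a single bond. C8-C9 drops to a single bond. The product is a five-membered ring. Going round it, one meets C3, C2, C4, C8 and C9, and C9 closes back onto C3. C9 is now a stereocentre, with its chlorine and its hydrogen still in place. C3 keeps its two hydrogens as a ring methylene group. The oxygen on C4 is now a hydroxyl group, and the formal positive charge is drawn on C2, between C3 and C4. The one carbon-carbon double bond of the ring carries the hydroxyl group at one end and the tert-butyl group at the other.

At B3LYP-D3(BJ)/def2-SVP in the gas phase: electronic energies, counted from the minimum at the reactant end of the path; a bond's progress is the share made of its change in Wiberg bond order between the path's two ends. This step's barrier is 14.9 kcal/mol and its reaction energy -10.7 kcal/mol. At the saddle point C3-C9 measures 2.12 Å (bond order 0.42). There the forming bond has come 40% of its way; in its class, 48 steps computed alike, the median is 43% and eight of ten lie between 32% and 51%: this step lies inside that span. These steps split at their median reaction energy, -4.2 kcal/mol: the half with the lower reaction energies has its saddle points at a median of 36%, the other half at 48%: in this class the bonds have come less far at the saddle points of the steps with the lower reaction energies; this step is of the half with the lower reaction energies. Taken class by class, 116 classes computed alike: the classes' saddle points lie at a median of 27% in the third with the most downhill median reaction energies (-107.7 kcal/mol to -31.9 kcal/mol), 40% in the middle third, 51% in the third at the uphill end (-6.0 kcal/mol to +37.8 kcal/mol); this step's class, at -4.2 kcal/mol, belongs to the last third; for related steps textbooks know this direction, the more downhill the earlier the saddle point, as the Hammond postulate. Within 11 points of the median of this step's class: there lie eight of ten or more of its steps, and so much a next step of the class has to allow for; less far the lower that next step's reaction energy.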